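What sits at the reacting atoms of `C[S@@:6](=[O:8])[C:5](C)(CCCC#N)[CH3:4]`? Sulfur S6 bears a methyl group and oxygen O8, and it is a stereocentre as drawn. Its third bond runs to C5, a quaternary carbon. C5 also bears two methyl groups and a chain of three methylene groups that ends in a cyano group. One of those methyl groups is C4, and H4 is one of its three hydrogens.

What does the drawing of the whole step say? The reaction is `C[S@@:6](=[O:8])[C:5](C)(CCCC#N)[CH3:4]>>C[S:6][OH:8].C[C:5](CCCC#N)=[CH2:4]`. As drawn, from left to right, this step is a sulfoxide syn elimination.

Which bonds change? H4-C4 breaks and H4-O8 forms. C5-S6 breaks in the same step, and C4-C5 rises to a double bond.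

What is new in the products? S6 now bears a hydroxyl group made of O8 and the former H4, with its bond to oxygen drawn single. In the alkene `[CH2:4]=[C:5](C)CCCC#N`, C4 is a methylene end.

Gas phase, electronic energies, barriers from the reactant at its lowest located minimum; the geometries come from B3LYP-D3(BJ)/def2-SVP.

From B3LYP-D3(BJ)/def2-SVP to B3LYP-D3(BJ)/def2-TZVP this step's barrier goes from 23.3 kcal/mol to 28.6 kcal/mol: by +5.3 kcal/mol.

The median move among 121 steps of its class computed alike is +6.1 kcal/mol; eight of ten of those steps lie between +5.0 kcal/mol and +7.2 kcal/mol: this step lies inside that span.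

What carries over to a next step computed alike is the barrier at B3LYP-D3(BJ)/def2-SVP plus the class's median, with an allowance of 1.1 kcal/mol, as an estimate of the barrier at B3LYP-D3(BJ)/def2-TZVP: of the steps counted, eight of ten or more bear that out.

If nothing is added, this step's barrier at B3LYP-D3(BJ)/def2-SVP is 5.3 kcal/mol off the one at B3LYP-D3(BJ)/def2-TZVP; the median puts the sum at 29.4 kcal/mol, a distance of 0.8 kcal/mol: within the allowance.

This step is itself among the 121 steps counted.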